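Student: What does the barrier of this carbon dioxide loss come to in two kinds of calculation, and what do I allow for on a next step of its kind?

Tutor: In `C[CH:2]1[O:6][C:4](=O)[CH:7]1N>>C/[CH:2]=[CH:7]\N.O=[C:4]=[O:6]` a methyl group sits on C2, an amino group sits on C7, and C4 carries a carbonyl oxygen. In this step a carbon-carbon bond breaks, a carbon-oxygen bond breaks, a carbon-carbon single bond becomes a double bond and a carbon-oxygen single bond becomes a double bond; the steps of its class, steps that start from one molecule, taken from two public data sets and computed anew, all share this pattern of bonds between the same elements. The class takes in which changing bonds share an atom and leaves out all else in a structure; in size the members go up to 9 non-hydrogen atoms. The reactant is a beta-lactone, a four-membered cyclic ester whose ring runs from C2 through O6, C4 and C7 back to C2. C2 bears one hydrogen beside its methyl group and is bonded to the ester oxygen O6. C7 bears one hydrogen beside its amino group and stands between C2 and the carbonyl carbon C4. C7-C4 and C2-O6 break, and these two bonds share no atom. The two remaining ring bonds, C2-C7 and C4-O6, each rise to a double bond. The new double bond between C2 and C7 makes the open-chain enamine `C/[CH:2]=[CH:7]\N`, with the methyl group on C2 and the amino group on C7 drawn cis across it. C4 leaves as the centre of `O=[C:4]=[O:6]`, now double-bonded to two oxygen atoms, one of them O6.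

Barriers from the minimum at the reactant end of the path, in electronic energy, in the gas phase, on geometries optimised at B3LYP-D3(BJ)/def2-SVP. The barrier of this step: 38.4 kcal/mol at B3LYP/def2-SVP; 37.6 kcal/mol at B3LYP-D3(BJ)/def2-SVP; the move, -0.8 kcal/mol. Eight of ten of the 99 steps of its class computed alike show a move between -0.8 kcal/mol and -0.2 kcal/mol, with a median of -0.5 kcal/mol: this step lies at the lower edge of that span. The barrier at B3LYP-D3(BJ)/def2-SVP of a next step computed alike is estimated by its barrier at B3LYP/def2-SVP with the class's median added, give or take 0.3 kcal/mol: in the class itself that held for eight of ten or more of the steps. Taken as it is, this step's barrier at B3LYP/def2-SVP misses the one at B3LYP-D3(BJ)/def2-SVP by 0.8 kcal/mol; with the median added the sum reads 37.9 kcal/mol and misses by 0.3 kcal/mol: within the allowance. This step is itself among the 99 steps counted.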